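At the sight of the two structures the forecaster thought of one cyclic transfer. It pictured a ring of six atoms, with a new carbon-carbon bond and a moving hydrogen changing in a single concerted event.

Which molecule plays which part has to be settled next: partner A is `C/[CH:8]=[CH:1]/[OH:6]`, which bears C1, H6, O6 and C8, and partner B is `[O:7]=[C:2](O)O`, which bears C2 and O7. What can be read off the drawings? In partner A a double bond joins C1 to C8, C8 carries a methyl group, and C1 carries the hydroxyl group O6-H6. In partner B, C2 carries two hydroxyl groups and a double bond to O7. In the product C2-C8 is a new bond and O7-H6 is a new bond, while O6-H6 breaks. C8-C1 drops to a single bond, C1-O6 rises to a double bond, and C2-O7 drops to a single bond.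

How hard should all that be? The forecaster reasoned that C8 should attack C2 readily because of the oxygen at the other end of the double bond. It argued that the two hydroxyl groups on C2 would make that carbon somewhat less open to attack. A hydrogen passing from a hydroxyl group to a carbonyl oxygen was thought to be a well-matched and cheap shuttle. The forecaster judged that the barrier should be typical of a concerted ene reaction with an unactivated carbonyl partner. At the transition state the carbon-carbon bond should be advanced yet still long. The hydrogen should sit between the two oxygens. The forecaster concluded that both motions would stand in the middle of their change, which would make the transition state central.

What does the calculation find between the two ends? The path has a single stage. Its saddle point carries a single imaginary frequency of 1218i cm-1. Which atoms carry that motion? Of the stretching of the three forming and breaking bonds in the imaginary mode, O7-H6 makes up 48%. Of the stretching of the three forming and breaking bonds in the imaginary mode, O6-H6 makes up 50%. Of the stretching of the three forming and breaking bonds in the imaginary mode, C2-C8 makes up 2%.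

The mode says what moves, and the distances say where the atoms stand. The reference for the new carbon-carbon bond is a C2-C8 distance of 1.55 Å at the product end of the path. Against it the optimised structure has a C2-C8 distance of 2.09 Å at the transition state. The forecast of 2.05 Å for C2-C8 was 0.04 Å too short, which counts as a hit.

For H6 two references are needed, one at each end: partner A starts with an O6-H6 distance of 0.98 Å at the reactant end of the path, and the product ends with an O7-H6 distance of 0.98 Å at the product end of the path. Where does H6 stand between them? The optimised structure places it at an O6-H6 distance of 1.23 Å at the transition state and an O7-H6 distance of 1.18 Å. The forecast of 1.25 Å for O7-H6 was 0.07 Å too long, which counts as a hit.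

Distances alone leave open how far each bond has come, and that question needs bond orders. Charges are IAO charges and bond orders are Wiberg bond orders in the IAO basis, at B3LYP-D3(BJ)/def2-SVP. The three bonds that form or break come out as C2-C8 with a bond order of 0.39 at the transition state, O7-H6 with a bond order of 0.46 and O6-H6 with a bond order of 0.40. How far has each come from its start? C2-C8 has made 43% of its change in bond order. O7-H6 has made 54% of its change in bond order, and O6-H6 has made 54% of its change in bond order. The three forming and breaking bonds have made 50% of their change in bond order on average. The blind forecast that the transition state would be central holds: the transition state is central.

How much charge crosses between the partners? Partner A has given up 0.10 e of charge at the transition state, and partner B has taken up 0.10 e of charge at the transition state.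

That leaves the height of the climb, and its convention has to be fixed: unless something else is named, an energy here is an electronic energy at ωB97M-V/def2-TZVP on geometries from B3LYP-D3(BJ)/def2-SVP in the gas phase, and a barrier is counted from the separated molecules. What is the price of bringing the partners into their shapes at the saddle point? In the calculation, the electronic distortion energy of partner B at B3LYP-D3(BJ)/def2-SVP in the gas phase, 25.2 kcal/mol, is smaller than that of partner A, 41.6 kcal/mol. Against that price stands an electronic interaction energy of -46.5 kcal/mol between the two distorted partners at the transition state at B3LYP-D3(BJ)/def2-SVP in the gas phase.

Now the barrier itself. With the saddle point and the minima on both sides kept as optimised at B3LYP-D3(BJ)/def2-SVP, the barrier in electronic energy above the separated molecules in the gas phase comes to 20.2 kcal/mol at B3LYP-D3(BJ)/def2-SVP, 26.4 kcal/mol at M06-2X/def2-TZVP and 27.2 kcal/mol at ωB97M-V/def2-TZVP. The blind forecast of 28.0 kcal/mol for the barrier in electronic energy above the separated molecules at ωB97M-V/def2-TZVP//B3LYP-D3(BJ)/def2-SVP in the gas phase was 0.8 kcal/mol too high, which counts as a hit.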